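We put the drawing on the board: `COC/[N:3]=[CH:7]/[C:9]1=[C:6]([CH3:5])CCCC1>>COC[NH:3]/[CH:7]=[C:9]1/CCCC[C:6]1=[CH2:5]`. The forecaster pictured H5 crossing a closed loop of atoms within one molecule. Let us trace that loop with the marker, atom by atom, on the left-hand side. C5 is the methyl carbon and is joined to C6. C6 is double-bonded to C9 in the ring, C9 carries C7, and C7 is double-bonded to N3, which bears the methoxymethyl group. Now the right-hand side. The former H5 sits on N3, C5 is an exocyclic methylene on C6, and C7 is double-bonded to C9. As drawn, from left to right, this step is a [1,5] sigmatropic shift of hydrogen from a methyl group, cis to the imine carbon and facing the lone pair of nitrogen, to the nitrogen of a 1-azadiene, giving a dienamine.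

What can we say from the drawing alone? We follow the forecaster's reasoning here, with no numbers on the board. The forecaster reasoned from an all-carbon chain toward this nitrogen one. It thought that a nitrogen terminus should lower the barrier because its lone pair and electronegativity should help it accept the hydrogen. The forecaster judged the product to be probably uphill. A tetrasubstituted ring alkene and a conjugated imine would be traded for an exocyclic methylene and an enamine. The forecaster concluded that this should push the transition state toward the product side. From all this it guessed a number for the barrier. It also expected a late transition state with H5 past the midpoint. The breaking bond to C5 should be stretched well beyond a normal length, and the forming bond to N3 should be still longer than normal but close to its final value.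

Now we wipe that corner of the board and turn to the calculation. How high is the climb? Here the level is ωB97M-V/def2-TZVP//B3LYP-D3(BJ)/def2-SVP in the gas phase, energies are told in free energy (harmonic, 1 atm) and a barrier is measured from the reactant at its lowest located minimum, save where something else is named. The barrier in free energy (harmonic, 1 atm) above the reactant at its lowest located minimum in the gas phase, always with the saddle point and the minima on both sides as optimised at B3LYP-D3(BJ)/def2-SVP, comes to 26.2 kcal/mol at B3LYP-D3(BJ)/def2-SVP, 30.9 kcal/mol at M06-2X/6-31G(d), 30.3 kcal/mol at M06-2X/def2-TZVP, 24.8 kcal/mol at PBE0-D3(BJ)/def2-SVP and 30.3 kcal/mol at ωB97M-V/def2-TZVP. The blind forecast of 33.0 kcal/mol for the barrier in free energy (harmonic, 1 atm) above the reactant at its lowest located minimum at ωB97M-V/def2-TZVP//B3LYP-D3(BJ)/def2-SVP in the gas phase was 2.7 kcal/mol too high.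

Does a continuum around the molecule change the climb? The barrier, counted from the reactant at its lowest located minimum, moves by 0.2 kcal/mol on the way from the gas phase into the SMD (solvation model based on density) continuum model of toluene, at B3LYP-D3(BJ)/def2-SVP, in electronic energy: the two values count as about the same. We try a second case: the barrier, counted from the reactant at its lowest located minimum, moves by 0.9 kcal/mol on the way from the gas phase into the SMD (solvation model based on density) continuum model of acetonitrile, at B3LYP-D3(BJ)/def2-SVP, in electronic energy: the two values count as about the same. Across the whole step the calculation has a 5.0 kcal/mol reaction energy between the reactant and the product, each at its lowest located minimum, in free energy (harmonic, 1 atm) at ωB97M-V/def2-TZVP//B3LYP-D3(BJ)/def2-SVP in the gas phase.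

Let us now look at the saddle point itself, the structure we would like to sketch in the middle of the board. It carries a single imaginary frequency of 1742i cm-1. In that mode, H5-N3 makes up 52% of the stretching of the two forming and breaking bonds in the imaginary mode, and H5-C5 makes up 48% of the stretching of the two forming and breaking bonds in the imaginary mode. The path has a single stage.

We take the carbon side of the hydrogen now. H5 starts out on the methyl group with an H5-C5 distance of 1.10 Å at the reactant end of the path. The optimised saddle point has an H5-C5 distance of 1.38 Å at the transition state. The forecast of 1.42 Å for H5-C5 was 0.04 Å too long, which counts as a hit.

Over to the nitrogen side of the board. The new bond to nitrogen has an H5-N3 distance of 1.02 Å at the product end of the path. Back at the saddle point, the computed structure has an H5-N3 distance of 1.32 Å at the transition state. The forecast of 1.30 Å for H5-N3 was 0.02 Å too short, which counts as a hit.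

That leaves the look of the whole structure, and for this we need the bonding between the atoms: the charges are IAO charges and the bond orders are of Wiberg's kind, in the IAO basis, at B3LYP-D3(BJ)/def2-SVP. Around the migrating hydrogen we write down a bond order of 0.44 for H5-N3 at the transition state and a bond order of 0.45 for H5-C5. Along the framework the calculation has a bond order of 1.33 for C5-C6 and a bond order of 1.35 for C9-C7. Beside them on the board stand a bond order of 1.41 for C6-C9 and a bond order of 1.49 for C7-N3. For the hydrogen's two bonds, H5-N3 stands at 49% of its change in bond order, and H5-C5 stands at 53% of its change in bond order. The two forming and breaking bonds have made 51% of their change in bond order on average. The blind forecast that the transition state would be late does not hold: the transition state is central.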